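Look at what sits around the reacting atoms in `CC[CH2:3][C@H:8](CC)[O:7][C:5](SC)=[S:2]`. C8 carries an ethyl group, a hydrogen and O7. Its neighbour C3 carries a second ethyl group and H3. O7 leads on to C5, and C5 holds a methylthio group and S2, drawn as a double bond to sulfur.

Now you can read the whole step as drawn: `CC[CH2:3][C@H:8](CC)[O:7][C:5](SC)=[S:2]>>CC/[CH:3]=[CH:8]/CC.CS[C:5](=[O:7])[SH:2]`.

As drawn, from left to right, this step is a Chugaev elimination.

What has to change? H3-S2 forms, H3-C3 breaks and C8-O7 breaks. C3-C8 rises to a double bond, and so does O7-C5, while C5-S2 drops to a single bond. At the saddle point the reacting atoms form a ring of six atoms.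

The saddle point and the minima on both sides were optimised at B3LYP-D3(BJ)/def2-SVP, and every other level here is a single point on those geometries. So you have two questions. How high is the barrier on the geometry's own level, and how far does the number differ from one level to another?

The setting, unless another is named: electronic energy, B3LYP-D3(BJ)/def2-SVP, the gas phase, with a barrier measured from the reactant at its lowest located minimum.

Take the first question. The calculation finds a barrier of 34.5 kcal/mol at B3LYP-D3(BJ)/def2-SVP in the gas phase, in electronic energy, above the reactant at its lowest located minimum. Across the whole step, it gives a 15.8 kcal/mol reaction energy at B3LYP-D3(BJ)/def2-SVP in the gas phase, in electronic energy, between the separate, relaxed molecules of the two sides.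

Now keep the basis set and change the functional. What do you get? The answer is a barrier of 37.3 kcal/mol at PBE0-D3(BJ)/def2-SVP//B3LYP-D3(BJ)/def2-SVP in the gas phase, in electronic energy, above the reactant at its lowest located minimum. For the two sides, you get a 19.5 kcal/mol reaction energy at PBE0-D3(BJ)/def2-SVP//B3LYP-D3(BJ)/def2-SVP in the gas phase, in electronic energy, between the separate, relaxed molecules of the two sides. With B3LYP-D3(BJ)/def2-SVP as the reference, PBE0-D3(BJ)/def2-SVP//B3LYP-D3(BJ)/def2-SVP gives a barrier, counted from the reactant at its lowest located minimum, that is 2.8 kcal/mol higher, in electronic energy in the gas phase.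

Next, take one functional with two basis sets, and look at each in turn. The first single point yields a barrier of 44.6 kcal/mol at M06-2X/6-31G(d)//B3LYP-D3(BJ)/def2-SVP in the gas phase, in electronic energy, above the reactant at its lowest located minimum. For the two sides, it yields a 22.0 kcal/mol reaction energy at M06-2X/6-31G(d)//B3LYP-D3(BJ)/def2-SVP in the gas phase, in electronic energy, between the separate, relaxed molecules of the two sides. With B3LYP-D3(BJ)/def2-SVP as the reference, M06-2X/6-31G(d)//B3LYP-D3(BJ)/def2-SVP gives a barrier, counted from the reactant at its lowest located minimum, that is 10.1 kcal/mol higher, in electronic energy in the gas phase.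

And with the other basis set? You now read a barrier of 41.5 kcal/mol at M06-2X/6-311+G(d,p)//B3LYP-D3(BJ)/def2-SVP in the gas phase, in electronic energy, above the reactant at its lowest located minimum. Beside it stands a 15.9 kcal/mol reaction energy at M06-2X/6-311+G(d,p)//B3LYP-D3(BJ)/def2-SVP in the gas phase, in electronic energy, between the separate, relaxed molecules of the two sides. With B3LYP-D3(BJ)/def2-SVP as the reference, M06-2X/6-311+G(d,p)//B3LYP-D3(BJ)/def2-SVP gives a barrier, counted from the reactant at its lowest located minimum, that is 7.0 kcal/mol higher, in electronic energy in the gas phase.

One more functional remains, with a basis set of its own. Here you find a barrier of 41.1 kcal/mol at ωB97M-V/def2-TZVP//B3LYP-D3(BJ)/def2-SVP in the gas phase, in electronic energy, above the reactant at its lowest located minimum. Next to that comes a 14.0 kcal/mol reaction energy at ωB97M-V/def2-TZVP//B3LYP-D3(BJ)/def2-SVP in the gas phase, in electronic energy, between the separate, relaxed molecules of the two sides. With B3LYP-D3(BJ)/def2-SVP as the reference, ωB97M-V/def2-TZVP//B3LYP-D3(BJ)/def2-SVP gives a barrier, counted from the reactant at its lowest located minimum, that is 6.6 kcal/mol higher, in electronic energy in the gas phase.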